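`C/[CH:5]=[CH:6]/[CH2:1][CH2:4]/[CH:2]=[CH:7]/C(N)=O>>C[C@@H:5]([CH:6]=[CH2:1])[C@@H:7](C(N)=O)[CH:2]=[CH2:4]`

`C/[CH:5]=[CH:6]/[CH2:1][CH2:4]/[CH:2]=[CH:7]/c1ccco1>>C[C@@H:5]([CH:6]=[CH2:1])[C@@H:7](c1ccco1)[CH:2]=[CH2:4]`

One class holds both reactions shown: taken from left to right as drawn, either one is a Cope rearrangement.

Both reactions have the same open chain of six carbons on the left-hand side, running C5, C6, C1, C4, C2, C7, with a methyl group on C5. In the carbamoyl member and the 2-furyl member alike, this chain holds double bonds at C5-C6 and C2-C7, and C1 and C4 are the two methylene carbons between them. On the right-hand side, C1-C4 is lost and C5-C7 is the new bond. C6-C1 and C4-C2 each rise to a double bond, while C5-C6 and C2-C7 each drop to a single bond. Each right-hand side therefore has two terminal double bonds, one ending in C1 and one in C4, and they stand on the neighbouring carbons C5 and C7, both drawn as stereocentres. One group differs between the two reactions: the carbamoyl member bears a carbamoyl group on C7, and the 2-furyl member bears a 2-furyl group there. On both sides this group sits on C7, an atom whose bonds change. On the left-hand side, C7 is an end of the C2-C7 double bond; on the right-hand side, C7 is bonded to C5 and C2. The bond C1-C4 lies further off, with C2 between C7 and C4.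

One definition serves both members: right-hand side less left-hand side, taken between the reactant and the product, each at its lowest located minimum; which member has the lower, that is the more negative, reaction energy is said only for differences above 1.0 kcal/mol; the level B3LYP-D3(BJ)/def2-SVP and electronic energy are common to the four reaction energies; the structures of reactants and products were optimised once, in the gas phase, and both media use them. The carbamoyl member has a reaction energy of 4.8 kcal/mol in the gas phase, the 2-furyl member one of 9.1 kcal/mol: the carbamoyl member is lower in reaction energy by 4.3 kcal/mol. For the reaction energy in a conductor-like polarizable continuum model of toluene the calculation returns 5.8 kcal/mol for the carbamoyl member and 9.1 kcal/mol for the 2-furyl member; the difference comes to 3.3 kcal/mol, and the lower value belongs to the carbamoyl member. The difference, the 2-furyl member's reaction energy less the carbamoyl member's, is itself a reaction energy: that of a formal exchange, the 2-furyl member's reaction run forwards and the carbamoyl member's run backwards. On going from the gas phase to the conductor-like model of toluene the reaction energy of the carbamoyl member shifts by +1.0 kcal/mol, the one of the 2-furyl member by 0.0 kcal/mol; the difference reads +4.3 kcal/mol in the gas phase and +3.3 kcal/mol in the conductor-like model of toluene and so changes by 1.0 kcal/mol. For this class the count runs over 218 pairs, which draw on 172 reactions: one reaction energy shifts by 0.1 kcal/mol and a pair's difference by 0.2 kcal/mol (median sizes); in eight pairs out of ten the difference changes by 0.4 kcal/mol at most; 157 pairs can be ranked in the gas phase, and in the conductor-like model of toluene the ranking is unchanged in 153, reversed in none and lost, as too close, in 4; that count includes this pair. On a further pair from this class, carry the difference in the gas phase over unchanged; eight times out of ten the difference in the conductor-like model of toluene lies within 0.4 kcal/mol of that; of the 157 ranked pairs the ranking survives in 153; in this class one reaction energy alone shifts no more than a difference changes: 0.1 kcal/mol against 0.2 kcal/mol in the median; the accuracy of the continuum model is not what these counts test. This pair's own difference changes by 1.0 kcal/mol between the two settings, outside the rule's 0.4 kcal/mol; and the carbamoyl member keeps the lower reaction energy from the gas phase to the conductor-like model of toluene.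

How often such an estimate holds was counted on some computed cases of the class; for further cases it may hold less often.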